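Let us start where the forecaster started, with nothing on the board but the drawing: `[CH:5]#[N+:9][NH-:7].C[C:1](C1OCCO1)=[CH2:2]>>C[C@@:1]1(C2OCCO2)[NH:7][N:9]=[CH:5][CH2:2]1`. The forecaster thought about two things at once: how unequal the progress of the two new bonds would be, and how high the barrier would sit.

The step drawn here, read from left to right, is a 1,3-dipolar cycloaddition of a nitrile imine to an alkene.

Partner A is `[CH:5]#[N+:9][NH-:7]`, which bears C5, N7 and N9, and partner B is `[CH2:2]=[C:1](C)C1OCCO1`, which bears C1 and C2.

Let us read the drawing slowly before we go on. In partner A, C5 carries one hydrogen and is drawn with a triple bond to N9. N9 bears the formal positive charge, and N7 bears the formal negative charge and one hydrogen. In partner B, C2 is a bare methylene end. C1 has no hydrogen; it carries a methyl group and a ring of three carbons and two oxygens. Two new bonds must form, C5-C2 and N7-C1, so a five-membered ring closes from C1, N7, N9, C5 and C2. C2-C1 drops to a single bond, and the product shows a double bond between C5 and N9.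

Now we follow the forecaster's line of thought. The forecaster reasoned that C5 would carry the larger coefficient in the frontier orbital that matters, so C5 should pair with the bare C2 and that bond should lead. N7 would have to reach the substituted C1, so that bond should lag markedly. The forecaster argued that weaker overlap between nitrogen and carbon should push that length outward as well. On the energy, the forecaster judged that partner A should be a reactive partner, so the electronic barrier should be low. It reasoned that counting in free energy from the complex should add the cost of freezing the two partners into the ring-forming arrangement. It also reasoned that the disubstituted alkene should raise the barrier slightly. The forecaster concluded that the transition state would be early, with both partners still close to their starting shapes.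

That is everything one can do with a marker. Now we open the calculation and take the geometry to begin with.

The optimised saddle point carries a single imaginary frequency of 380i cm-1, and along the path the bonds change in one stage. Of the stretching of the two forming bonds in the imaginary mode, C5-C2 makes up 70%.

Now the distances, one new bond at a time. The carbon end of partner A shows a C5-C2 distance of 2.30 Å at the transition state. The forecast of 2.20 Å for C5-C2 turned out 0.10 Å too short, which counts as a hit.

At the nitrogen end the structure has an N7-C1 distance of 2.45 Å. The forecast of 2.60 Å for N7-C1 turned out 0.15 Å too long, which counts as a hit.

For scale, the path ends with a C5-C2 distance of 1.51 Å at the product end of the path and an N7-C1 distance of 1.48 Å.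

Bond orders and charges come next, and the charges are IAO charges and the bond orders are of Wiberg's kind, in the IAO basis, at B3LYP-D3(BJ)/def2-SVP. The two new contacts show a C5-C2 bond order of 0.28 at the transition state and an N7-C1 bond order of 0.20. The old frame shows a C5-N9 bond order of 2.16, a C2-C1 bond order of 1.65 and an N9-N7 bond order of 1.47. Let us put the new bonds on a common scale: C5-C2 has made 27% of its change in bond order, and N7-C1 has made 21% of its change in bond order. On average the two forming bonds stand at 24% of their change in bond order. The blind forecast that the transition state would be early holds: the saddle point is early.

What about charge moving between the partners? At C5 the calculation has a charge of -0.25 e on C5 at the reactant end of the path and a charge of -0.13 e on C5 at the transition state. Partner A has given up 0.04 e of charge at the transition state, and partner B has taken up 0.04 e of charge at the transition state.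

That leaves the energy, which we have kept for the end of the board. Unless the sentence names something else, read every energy as free energy (low modes after Grimme, 1 M) at ωB97X-D/def2-TZVP on geometries from B3LYP-D3(BJ)/def2-SVP in the gas phase and every barrier as measured from the complex of the two partners.

We can take the transition state apart into its two partners and what passes between them. The electronic distortion energy of partner A at B3LYP-D3(BJ)/def2-SVP in the gas phase, 10.7 kcal/mol, is larger than that of partner B, 6.6 kcal/mol. The 10.7 kcal/mol of electronic energy to distort partner A, the 6.6 kcal/mol of electronic energy to distort partner B and the electronic interaction energy of -13.5 kcal/mol between them add up to the barrier of 3.8 kcal/mol in electronic energy above the separated molecules at B3LYP-D3(BJ)/def2-SVP in the gas phase.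

The path closes with a reaction energy of -54.8 kcal/mol between the minima at the two ends of the path, in free energy (low modes after Grimme, 1 M) at ωB97X-D/def2-TZVP//B3LYP-D3(BJ)/def2-SVP in the gas phase.

For the step itself the calculation arrives at a barrier that comes to 15.5 kcal/mol above the complex of the two partners, in free energy (low modes after Grimme, 1 M) at ωB97X-D/def2-TZVP//B3LYP-D3(BJ)/def2-SVP in the gas phase. The blind forecast of 16.0 kcal/mol for the barrier in free energy (low modes after Grimme, 1 M) above the complex of the two partners at ωB97X-D/def2-TZVP//B3LYP-D3(BJ)/def2-SVP in the gas phase turned out 0.5 kcal/mol too high, which counts as a hit.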